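A: What does one extra methyl group on the migrating carbon do to a four-membered shift of that carbon?

B: Show me the two reactions.

A: The hydrogen member is `[H]/N=[C:5](/[CH:6]=[C:9](/N)O)[CH3:2]>>N=[C:5]=[CH:6][C:9](N)(O)[CH3:2]`. The methyl member is `[H]/N=[C:5](/[CH:6]=[C:9](/N)O)[CH2:2]C>>C[CH2:2][C:9](N)(O)[CH:6]=[C:5]=N`. In the reactant C2 is bonded to the imine carbon C5. In the product it is bonded to C9, the carbon that bears the amino and hydroxyl groups.

B: Then C2-C9 forms and C2-C5 breaks. C2, C5, C6 and C9 make up the ring of four atoms at the saddle point. Where does the change sit?

A: Directly on C2, the atom that gives up one bond and takes on another. In one member C2 is a methyl carbon. In the other it is the methylene carbon of an ethyl group.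

B: How high is the barrier, and does the extra group shift it? Some conventions, please.

A: For the energies, barriers are counted from the reactant as the data set optimised it on its own; unless something else is named they are given in electronic energy, in the gas phase, at B3LYP-D3/TZVP. The energies are the RGD1 data set's own, at B3LYP-D3/TZVP; the set assigned each saddle point to its reaction with a trained classifier and reports no path followed from any of them at a DFT level; bond orders and charges are ours, at B3LYP-D3(BJ)/def2-SVP on the data set's geometries. The calculation gives a barrier for the hydrogen member of 75.9 kcal/mol in electronic energy at B3LYP-D3/TZVP in the gas phase (above the reactant as the data set optimised it on its own).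

B: And the comparison?

A: According to the calculation, the barrier in electronic energy at B3LYP-D3/TZVP in the gas phase (above the reactant as the data set optimised it on its own) of the methyl member lies 1.1 kcal/mol below that of the hydrogen member.

B: Now the saddle points. The group stands on C2. What charge does C2 carry there?

A: A word on definitions: the charges are IAO charges and the bond orders are of Wiberg's kind, in the IAO basis, at B3LYP-D3(BJ)/def2-SVP on the data set's geometries. By the calculation, the charge on C2 at the transition state of the hydrogen member, -0.60 e, is more negative than that at the transition state of the methyl member, -0.43 e.

B: Next the two bonds to C2. How far has each come in the methyl member?

A: The bond orders show that at the transition state of the methyl member, C2-C9 is less advanced than C2-C5.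

B: For the hydrogen member I leave that question open. How do the two members stand side by side on the bonds and on the other ring atoms?

A: The calculation finds that the two members are about the same in the share of its change in bond order that C2-C9 has made, the share of its change in bond order that C2-C5 has made, the charge on C5 and the charge on C9, all at the transition state.

B: Where does the saddle point lie between the two sides?

A: By the calculation, the transition state is central in both members.

B: The product is a single molecule in both cases, with a cumulated unit from C6 over C5 to nitrogen. What does the step cost overall?

A: By the calculation, the reaction energy in electronic energy at B3LYP-D3/TZVP in the gas phase (between the molecules of the two sides, each as the data set optimised it on its own) for the methyl member, 11.0 kcal/mol, is lower than that for the hydrogen member, 15.4 kcal/mol.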